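`C1COC([CH2:3][OH:6])O1.COC[CH:4]=[O:8]`

The alcohol has a five-membered ring with two oxygens in it. The ring carbon between those oxygens carries C3, a methylene that bears the hydroxyl group with O6 and H6, and H3 is one of the hydrogens on C3. The aldehyde has its carbonyl group at C4 and O8, and next to C4 stands a methylene carrying a methoxy group. As drawn, the step is `C1COC([CH2:3][OH:6])O1.COC[CH:4]=[O:8]>>C1COC([CH:3]=[O:6])O1.COC[CH2:4][OH:8]`. As drawn, from left to right, this step is an uncatalysed transfer of two hydrogens from an alcohol to a carbonyl group. H3 has to leave C3 for C4, so H3-C3 breaks and H3-C4 forms. H6 goes from O6 to O8, so O6-H6 breaks and H6-O8 forms. On the same drawing C3-O6 gains double-bond character and C4-O8 drops to a single bond.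

The forecaster pictured H6 moving as a proton and H3 as a hydride through one cyclic arrangement. One would expect the missing metal or acid to count against the step, because nothing would polarise the carbonyl group or hold the alkoxide. The forecaster reasoned that C3 would be only modestly activated for losing a hydride. It reasoned that the cyclic arrangement would keep charge separation moderate but would still demand a tight geometry. The methoxy group was thought to make C4 a somewhat better hydride acceptor. The forecaster concluded that the step would be costly on balance. For the energy of the whole step, the forecaster judged that the two sides would be near mirror images. It reasoned that a carbonyl group on the carbon bearing two ring oxygens would be a touch less stabilised than the starting one. The forecaster expected a step close to thermoneutral and tilted slightly uphill.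

What follows is electronic energy at ωB97M-V/def2-TZVP on geometries from B3LYP-D3(BJ)/def2-SVP in the gas phase, with each barrier counted from the separated molecules, wherever nothing else is named. The calculation finds a 26.7 kcal/mol barrier above the separated molecules, in electronic energy at ωB97M-V/def2-TZVP//B3LYP-D3(BJ)/def2-SVP in the gas phase. On the height of the climb, the blind forecast of 36.0 kcal/mol for the barrier in electronic energy above the separated molecules at ωB97M-V/def2-TZVP//B3LYP-D3(BJ)/def2-SVP in the gas phase turned out 9.3 kcal/mol too high.

The same saddle point shows a 34.5 kcal/mol barrier above the complex of the two partners, in electronic energy at ωB97M-V/def2-TZVP//B3LYP-D3(BJ)/def2-SVP in the gas phase. The distance between the two zeros can be read on the geometry's own method: counted from the complex of the two partners the barrier in electronic energy at B3LYP-D3(BJ)/def2-SVP in the gas phase is 11.7 kcal/mol higher than counted from the separated molecules. One caution: in a basis of this size each partner borrows the other's basis functions once the two are close, which lowers the complex and the transition state by a few kcal/mol against the separated molecules (basis-set superposition).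

Now the same structures go through other methods. Side by side, the barrier in electronic energy above the separated molecules in the gas phase, always with the saddle point and the minima on both sides as optimised at B3LYP-D3(BJ)/def2-SVP, comes to 17.4 kcal/mol at B3LYP-D3(BJ)/def2-SVP, 23.6 kcal/mol at M06-2X/6-31G(d), 25.9 kcal/mol at ωB97X-D/6-311+G(d,p), 21.2 kcal/mol at ωB97X-D/def2-SVP and 26.7 kcal/mol at ωB97M-V/def2-TZVP. Each shift can be read against the geometry's own method. In electronic energy in the gas phase, the change from B3LYP-D3(BJ)/def2-SVP to M06-2X/6-31G(d)//B3LYP-D3(BJ)/def2-SVP raises the barrier, counted from the separated molecules, by 6.2 kcal/mol. With the first of the two ωB97X-D variants, in electronic energy in the gas phase, the change from B3LYP-D3(BJ)/def2-SVP to ωB97X-D/def2-SVP//B3LYP-D3(BJ)/def2-SVP raises the barrier, counted from the separated molecules, by 3.8 kcal/mol. With the second, in electronic energy in the gas phase, the change from B3LYP-D3(BJ)/def2-SVP to ωB97X-D/6-311+G(d,p)//B3LYP-D3(BJ)/def2-SVP raises the barrier, counted from the separated molecules, by 8.5 kcal/mol.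

That leaves where the step leads. The blind forecast of 1.0 kcal/mol for the reaction energy in electronic energy between the separate, relaxed molecules of the two sides at ωB97M-V/def2-TZVP//B3LYP-D3(BJ)/def2-SVP in the gas phase turned out 1.6 kcal/mol too low, which counts as a hit. The step has a reaction energy that comes to 2.6 kcal/mol between the separate, relaxed molecules of the two sides, in electronic energy at ωB97M-V/def2-TZVP//B3LYP-D3(BJ)/def2-SVP in the gas phase. The path has a reaction energy that comes to 5.6 kcal/mol between the minima at the two ends of the path, in electronic energy at ωB97M-V/def2-TZVP//B3LYP-D3(BJ)/def2-SVP in the gas phase. The geometry's own method gives a reaction energy that comes to 7.1 kcal/mol between the minima at the two ends of the path, in electronic energy at B3LYP-D3(BJ)/def2-SVP in the gas phase.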